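`C1CC1[N+:9](=[CH2:6])[O-:4].N#CC[C:3]#[CH:7]`

How does the barrier of this ring closure respond when the cyclopropyl group on N9 is replaced by a phenyl group?

Let us begin with what the drawing shows, before any energy comes in. The cyclopropyl member is `C1CC1[N+:9](=[CH2:6])[O-:4].N#CC[C:3]#[CH:7]>>N#CC[C:3]1=[CH:7][O:4][N:9](C2CC2)[CH2:6]1`. The phenyl member starts from the nitrone `[CH2:6]=[N+:9]([O-:4])c1ccccc1` and has the same alkyne partner, `[CH:7]#[C:3]CC#N`. The group that varies sits on N9, next to C6 and O4, the two nitrone atoms that gain a bond. On the alkyne, C3 carries the cyanomethyl group and C7 carries a hydrogen. C6-C3 forms, and O4-C7 forms. C6-N9, drawn double in the nitrone, drops to a single bond, and C3-C7, drawn triple in the alkyne, drops to a double bond. The product holds a ring of five atoms: `N#CCC1=CON(C2CC2)C1`.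

Now for what one might foresee from these structures alone. The forecaster reasoned that a phenyl group on N9 would be conjugated with the dipole in the reactant. It expected that conjugation to be largely forfeited at the transition state. A cyclopropyl group would have little to lose on distortion, and it should raise the filled orbital of the nitrone by simple donation. The forecaster concluded that the cyclopropyl member would have the lower barrier, and the forecaster estimated a gap between the two.

Here the level is ωB97M-V/def2-TZVP//B3LYP-D3(BJ)/def2-SVP in the gas phase, energies are told in electronic energy and a barrier is measured from the separated molecules, save where something else is named. Turning to the order of the two barriers, the blind forecast that the cyclopropyl member would have the lower barrier does not hold: the barrier in electronic energy above the separated molecules at ωB97M-V/def2-TZVP//B3LYP-D3(BJ)/def2-SVP in the gas phase for the cyclopropyl member, 12.3 kcal/mol, is higher than that for the phenyl member, 9.1 kcal/mol. In the calculation, the barrier in electronic energy above the separated molecules at ωB97M-V/def2-TZVP//B3LYP-D3(BJ)/def2-SVP in the gas phase of the cyclopropyl member lies 3.2 kcal/mol above that of the phenyl member. The blind forecast of 2.0 kcal/mol for the gap by which the cyclopropyl member would lie below the other, both barriers taken in electronic energy above the separated molecules at ωB97M-V/def2-TZVP//B3LYP-D3(BJ)/def2-SVP in the gas phase, came out 5.2 kcal/mol too large.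

Next, take each transition state in turn, where the reacting atoms form a ring of five atoms. Start with the bond at C6, a neighbour of N9. In the optimised structures, C6-C3 at the transition state of the cyclopropyl member, 2.16 Å, is shorter than that bond at the transition state of the phenyl member, 2.22 Å. O4 is the other neighbour of N9 with a new bond, and the calculation finds that O4-C7 at the transition state of the cyclopropyl member, 2.09 Å, is shorter than that bond at the transition state of the phenyl member, 2.13 Å.

One convention is needed before we go on: the charges are IAO charges and the bond orders are of Wiberg's kind, in the IAO basis, at B3LYP-D3(BJ)/def2-SVP. The transition state is early in both members. The two members are about the same in the charge on C6, the charge on O4, the charge on C3 and the charge on C7, all at the transition state.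

Now look at where the step ends: the reaction energy in electronic energy between the separate, relaxed molecules of the two sides at ωB97M-V/def2-TZVP//B3LYP-D3(BJ)/def2-SVP in the gas phase for the phenyl member, -55.2 kcal/mol, is lower than that for the cyclopropyl member, -53.2 kcal/mol. For comparison, the barrier in electronic energy above the separated molecules at B3LYP-D3(BJ)/def2-SVP in the gas phase for the cyclopropyl member, 7.5 kcal/mol, is higher than that for the phenyl member, 3.8 kcal/mol.

Does the C6-C3 distance at the transition state go along with the barrier in this pair?

In this pair the lower barrier in electronic energy above the separated molecules at ωB97M-V/def2-TZVP//B3LYP-D3(BJ)/def2-SVP in the gas phase goes with the longer C6-C3 distance at the transition state.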